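`C[C:7](C)=[N+:2]=[N-:4].CO[C:5](C)=[CH2:1]>>CO[C@:5]1(C)[C:7](C)(C)[N:2]=[N:4][CH2:1]1`

`C[C:7](C)=[N+:2]=[N-:4].C[C:5](C)=[CH2:1]>>C[C:7]1(C)[N:2]=[N:4][CH2:1][C:5]1(C)C`

The two reactions drawn here belong to one class: read from left to right, each is a 1,3-dipolar cycloaddition of a diazo compound to an alkene.

Same in the methoxy member and the methyl member: the diazo compound. It is a chain of three atoms, C7, N2 and N4, with two methyl groups on C7, a formal plus on N2 and a formal minus on N4. Each alkene has a methylene end, C1, double-bonded to C5, and C5 carries one methyl group in both. Two bonds form, C7-C5 and N4-C1, and these close the ring. No bond breaks outright as drawn. C7-N2 drops to a single bond, and C5-C1 drops to a single bond.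

Now the one change. In the methoxy member the other substituent on C5 is a methoxy group, attached through its oxygen; in the methyl member that position holds a methyl group. The varied group sits directly on C5. C5 is a reacting atom, one end of the new C7-C5 bond.

Each product is a five-membered ring running C7, N2, N4, C1, C5, with a double bond between the two nitrogens and no formal charges. C7 keeps its two methyl groups. In the methoxy member's product C5 is a stereocentre, drawn as one configuration; in the methyl member's product C5 carries two methyl groups.

Which barrier is the lower is said only for gaps over 1.0 kcal/mol; both members' barriers are counted from the separated molecules; every barrier below is an electronic energy at B3LYP-D3(BJ)/def2-SVP; each structure is the one optimised in the gas phase, and the solvent model is laid on it by a single point.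

The methoxy member's barrier stands at 16.7 kcal/mol and the methyl member's at 14.4 kcal/mol in the gas phase: the methyl member has the lower one, by 2.3 kcal/mol.

For the methoxy member the barrier in a conductor-like polarizable continuum model of acetonitrile is 17.8 kcal/mol, for the methyl member it is 15.3 kcal/mol: the methyl member has the lower one, by 2.5 kcal/mol.

The methoxy member's barrier moves by +1.1 kcal/mol from the gas phase to the conductor-like model of acetonitrile, the methyl member's by +0.9 kcal/mol; taken as the methyl member's barrier less the methoxy member's, the gap is -2.3 kcal/mol in the gas phase and -2.5 kcal/mol in the conductor-like model of acetonitrile, a move of 0.2 kcal/mol.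

Across 120 counted pairs of 137 reactions in this class, by size, the median move is 0.8 kcal/mol for a barrier and 0.5 kcal/mol for a gap, and eight gaps of ten move by 1.1 kcal/mol or less; the order that is called in the gas phase, in 100 pairs, stands in the conductor-like model of acetonitrile in 95, is turned round in none and is too close to call in 5; the count holds this pair too.

For a further pair of this class, carry the gap over from the gas phase to the conductor-like model of acetonitrile unchanged and allow 1.1 kcal/mol, which covers eight cases of ten; a barrier by itself moves by 0.8 kcal/mol in the median, more than a gap (0.5 kcal/mol) but less than twice as far; none of these numbers says how accurate the continuum model is.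

With 0.2 kcal/mol, the move of this pair's gap lies within the 1.1 kcal/mol that eight of ten keep; the order of the two holds, with the methyl member the lower in the gas phase as in the conductor-like model of acetonitrile.

How often such an estimate holds was counted on some computed cases of the class; for further cases it may hold less often.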